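Notes to self on this one, starting from the groups at the reacting atoms. In the triazine `COC(=O)[c:5]1nc[cH:2][n:6][n:9]1`, C5 carries the methyl ester group and sits between N9 and a ring nitrogen that has no label; C2, across the ring from C5, carries a hydrogen and is bonded to N6. The partner `OC[C:1]#[CH:7]` is a terminal alkyne: C1 carries the hydroxymethyl group and C7 carries a hydrogen. The whole step as drawn: `COC(=O)[c:5]1nc[cH:2][n:6][n:9]1.OC[C:1]#[CH:7]>>COC(=O)[c:5]1nc[cH:2][c:1](CO)[cH:7]1.[N:6]#[N:9]`.

The step drawn here, read from left to right, is a Diels-Alder reaction of a triazine or pyridazine with an alkyne in which dinitrogen leaves in the same kinetic step. From the saddle point the path followed at this level leads down to the aromatic ring and dinitrogen and passes the bicyclic adduct's geometry without stopping at a minimum.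

The product side has two molecules. One is `COC(=O)[c:5]1nc[cH:2][c:1](CO)[cH:7]1`, a six-membered ring with a single nitrogen, a pyridine. The other is `[N:6]#[N:9]`, dinitrogen, made of N6 and N9 with a triple bond between them. New bonds are C5-C7 and C2-C1: the ester-bearing carbon is now bonded to the alkyne end with the hydrogen, and C2 to the alkyne end with the hydroxymethyl group. Gone are C5-N9 and N6-C2, the two bonds that held the nitrogen pair in the triazine ring. C1 and C7, joined by a triple bond in the alkyne, are ring neighbours in the pyridine. Its six ring atoms are C5, the unlabelled nitrogen, the unlabelled carbon beside it, C2, C1 and C7.

The two levels differ in how the energy is computed, not in the structures: the geometries are those of B3LYP-D3(BJ)/def2-SVP; the comparison is of electronic energies in the gas phase; each reaction energy is taken between the separate, relaxed molecules of the two sides. From B3LYP-D3(BJ)/def2-SVP to ωB97M-V/def2-TZVP this step's reaction energy goes from -107.0 kcal/mol to -108.0 kcal/mol: the reaction energy shifts by -1.0 kcal/mol. Over 156 counted steps of this class, the shift has a median of -2.1 kcal/mol, eight of ten from -3.2 kcal/mol to -1.1 kcal/mol; this step is among those counted and lies over that span. As to a further step of the class, the estimate of the reaction energy at ωB97M-V/def2-TZVP is the value at B3LYP-D3(BJ)/def2-SVP less 2.1 kcal/mol, with a margin of 1.1 kcal/mol (how far that span reaches from its median); what the margin covers is the shift's spread among the counted steps, not the error of either level. This step by the rule: -107.0 kcal/mol less 2.1 kcal/mol comes to -109.1 kcal/mol, against -108.0 kcal/mol at ωB97M-V/def2-TZVP, 1.1 kcal/mol away, inside the margin; since the margin is the span's longer side, a step beyond the end nearer the median can still lie inside it.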